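`C[Si](C)(C)[N:9]=[N+:5]=[N-:2].COC[CH:8]=[CH2:7]>>COC[C@H:8]1[N:2]=[N:5][N:9]([Si](C)(C)C)[CH2:7]1` On the way to the transition state, whose charge changes most: that of the middle nitrogen of the azide group, or that of an alkene carbon?

As drawn, trimethylsilyl azide meets the terminal double bond of allyl methyl ether, and a ring of five atoms closes to give a silylated triazoline with the methoxymethyl group on a ring carbon. Two bonds form: N9-C7 and N2-C8. For the starting point of the azide and the alkene, at the reactant end of the path the two partners lie side by side in one complex.

In e, and in the order reactant end of the path, transition state, product end, the labelled atoms bear these IAO charges, at B3LYP-D3(BJ)/def2-SVP: N9 -0.52, -0.43, -0.36; N5 0.35, 0.19, -0.02; N2 -0.24, -0.20, -0.21; C7 -0.29, -0.25, -0.17; C8 -0.13, -0.16, -0.05.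

N5 is the middle nitrogen of the azide, drawn with a formal positive charge between the silylated N9 and the terminal N2. In the calculation, on the way to the transition state N5 has become more negative by 0.16 e: the largest such shift among the labelled atoms. Between the silyl azide and the allyl ether as whole molecules, neither partner's net charge reaches 0.05 e at the transition state.

Once more in the order reactant end of the path, transition state, product end, the bonds that change have these Wiberg orders (IAO basis, at B3LYP-D3(BJ)/def2-SVP): N9-C7 0.00, 0.37, 0.98; N2-C8 0.00, 0.38, 0.98; N9-N5 1.58, 1.46, 1.18; C7-C8 1.96, 1.52, 0.99; N5-N2 2.27, 2.06, 1.80.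

N2-C8 joins the terminal nitrogen of the azide to the alkene carbon that holds the methoxymethyl group. In the mode that belongs to the single imaginary frequency of 410i cm-1 at the transition state, N2-C8 has the largest share of the stretching of the two forming bonds: 54%.

N5 takes part in neither new bond, yet both nitrogen-nitrogen bonds of the azide end at it. The Wiberg orders of an atom's own changing bonds, summed at the reactant end of the path, then at the transition state, then at the product end: N5 (N9-N5 and N5-N2): 3.85, 3.52, 2.98, with a value at the transition state that is neither its lowest nor its highest by as much as 0.10.

For the ring closure of the azide group onto the alkene, the calculation gives a barrier of 22.3 kcal/mol in electronic energy above the separated molecules at ωB97M-V/def2-TZVP//B3LYP-D3(BJ)/def2-SVP in the gas phase.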